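`N#Cc1ccc([N:4]=[N+:1]=[N-:8])cc1.O=[N+]([O-])[CH:3]=[CH2:7]`

The question is how high the barrier of this step stands, and how its value depends on where the count starts, on the level of theory and on the solvent model. N4 of the azide carries the aryl ring with its para cyano group, and N8 is the free end of the nitrogen chain. C3 of the alkene carries the nitro group, and C7 is a methylene end. The reaction as drawn is `N#Cc1ccc([N:4]=[N+:1]=[N-:8])cc1.O=[N+]([O-])[CH:3]=[CH2:7]>>N#Cc1ccc([N:4]2[N:1]=[N:8][CH2:7][C@@H:3]2[N+](=O)[O-])cc1`. Two new bonds form, N4-C3 and N8-C7. C3-C7 and N1-N4 each drop to a single bond. The product holds a ring of five atoms. As drawn, from left to right, this step is a 1,3-dipolar cycloaddition of an azide to an alkene.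

The forecaster reasoned that the nitro group would make the alkene strongly electron-poor. It reasoned that the main orbital pairing would join the substituted nitrogen to the unsubstituted carbon, and it judged the drawn orientation to be the less favoured one. The forecaster thought the cyano group would weaken that pairing and raise the barrier further. The forecaster reasoned that trading pi bonds for new single bonds should make the step clearly downhill, and it thought lost conjugation would trim that gain.

Turning to energies, what follows is electronic energy at ωB97M-V/def2-TZVP on geometries from B3LYP-D3(BJ)/def2-SVP in the gas phase, with each barrier counted from the separated molecules, wherever nothing else is named. The calculation gives a barrier that comes to 17.1 kcal/mol in electronic energy above the separated molecules at ωB97M-V/def2-TZVP//B3LYP-D3(BJ)/def2-SVP in the gas phase. The blind forecast of 21.0 kcal/mol for the barrier in electronic energy above the separated molecules at ωB97M-V/def2-TZVP//B3LYP-D3(BJ)/def2-SVP in the gas phase came out 3.9 kcal/mol too high.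

The same saddle point also carries a barrier that comes to 22.4 kcal/mol in electronic energy above the complex of the two partners at ωB97M-V/def2-TZVP//B3LYP-D3(BJ)/def2-SVP in the gas phase. Counted from the complex of the two partners the barrier in electronic energy at B3LYP-D3(BJ)/def2-SVP in the gas phase is 7.6 kcal/mol higher than counted from the separated molecules. One caution: in a basis of this size each partner borrows the other's basis functions once the two are close, which lowers the complex and the transition state by a few kcal/mol against the separated molecules (basis-set superposition).

The next question is the level of theory, with the geometries kept fixed. The barrier in electronic energy above the separated molecules in the gas phase, always with the saddle point and the minima on both sides as optimised at B3LYP-D3(BJ)/def2-SVP, comes to 10.7 kcal/mol at B3LYP-D3(BJ)/def2-SVP, 13.5 kcal/mol at M06-2X/6-31G(d), 19.1 kcal/mol at M06-2X/def2-TZVP and 17.1 kcal/mol at ωB97M-V/def2-TZVP. Taking the shifts in turn, from B3LYP-D3(BJ)/def2-SVP to M06-2X/6-31G(d)//B3LYP-D3(BJ)/def2-SVP the barrier, counted from the separated molecules, rises by 2.8 kcal/mol; both barriers are in electronic energy in the gas phase. Set against the same reference, from B3LYP-D3(BJ)/def2-SVP to M06-2X/def2-TZVP//B3LYP-D3(BJ)/def2-SVP the barrier, counted from the separated molecules, rises by 8.4 kcal/mol; both barriers are in electronic energy in the gas phase.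

Continuum solvent comes last, with four models in turn. Of these, at B3LYP-D3(BJ)/def2-SVP, in electronic energy, a conductor-like polarizable continuum model of acetonitrile in place of the gas phase raises the barrier, counted from the separated molecules, by 1.7 kcal/mol. Next, at B3LYP-D3(BJ)/def2-SVP, in electronic energy, the SMD (solvation model based on density) continuum model of acetonitrile in place of the gas phase moves the barrier, counted from the separated molecules, by 0.1 kcal/mol: the two values count as about the same. Then, at B3LYP-D3(BJ)/def2-SVP, in electronic energy, a conductor-like polarizable continuum model of toluene in place of the gas phase moves the barrier, counted from the separated molecules, by 1.0 kcal/mol: the two values count as about the same. Finally, at B3LYP-D3(BJ)/def2-SVP, in electronic energy, the SMD (solvation model based on density) continuum model of toluene in place of the gas phase moves the barrier, counted from the separated molecules, by 0.1 kcal/mol: the two values count as about the same.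

What remains is where the step leads. The step shows a -31.7 kcal/mol reaction energy in electronic energy between the separate, relaxed molecules of the two sides at ωB97M-V/def2-TZVP//B3LYP-D3(BJ)/def2-SVP in the gas phase. The blind forecast of -28.0 kcal/mol for the reaction energy in electronic energy between the separate, relaxed molecules of the two sides at ωB97M-V/def2-TZVP//B3LYP-D3(BJ)/def2-SVP in the gas phase came out 3.7 kcal/mol too high. The path has a -26.5 kcal/mol reaction energy in electronic energy between the minima at the two ends of the path at ωB97M-V/def2-TZVP//B3LYP-D3(BJ)/def2-SVP in the gas phase. The same path carries a -21.4 kcal/mol reaction energy in electronic energy between the minima at the two ends of the path at B3LYP-D3(BJ)/def2-SVP in the gas phase.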